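On the nitrone side, `C/[N+:9]([O-:3])=[CH:8]/c1ccc(F)cc1`, the carbon C8 carries a para-fluorophenyl ring, and its partner in the double bond, N9, carries a methyl group and the oxygen O3. On the alkene side, `C/[CH:5]=[CH:1]/[N+](=O)[O-]`, C1 carries the nitro group and C5 carries a methyl group. Both double bonds are drawn trans: the methyl group on N9 and the aryl ring lie on opposite sides of C8-N9, and the methyl group on C5 and the nitro group lie on opposite sides of C5-C1. Written in full, the reaction is `C/[N+:9]([O-:3])=[CH:8]/c1ccc(F)cc1.C/[CH:5]=[CH:1]/[N+](=O)[O-]>>C[N:9]1[O:3][C@@H:1]([N+](=O)[O-])[C@H:5](C)[C@H:8]1c1ccc(F)cc1`. As drawn, from left to right, this step is a 1,3-dipolar cycloaddition of a nitrone to an alkene.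

Reading the labels across the arrow, C8 bonds to C5, and C8-C5 is a new carbon-carbon bond. O3 bonds to C1, and O3-C1 is a new carbon-oxygen bond. This puts O3 on the carbon that carries the nitro group, and it puts the aryl-bearing carbon beside the methyl-bearing carbon. C8-N9 drops to a single bond, and C5-C1 drops to a single bond. On the left, N9 bears a formal positive charge and O3 a formal negative one; in the product, `C[C@@H:5]1[C@@H:8](c2ccc(F)cc2)[N:9](C)[O:3][C@H:1]1[N+](=O)[O-]`, both atoms are neutral as drawn. N9, O3, C1, C5 and C8 make up a ring of five atoms there. C1, C5 and C8, all double-bonded carbons on the left, are each drawn with a defined configuration on the right.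

A reaction energy here is the product side's energy less the reactant side's, taken between the separate, relaxed molecules of the two sides; in this class two molecules become one; the geometries, the harmonic frequencies and the energies all come from one level, B3LYP-D3(BJ)/def2-SVP in the gas phase; free energies are for ideal gases at 298.15 K, each species at 1 atm. This step's reaction energy is -27.3 kcal/mol in electronic energy and -10.4 kcal/mol in free energy: a correction of +16.9 kcal/mol. Two molecules end as one, so free motion has turned into vibration: the entropy term alone comes to +14.1 kcal/mol; zero-point energy and thermal enthalpy make up the other +2.8 kcal/mol of the correction. Over 22,021 computed steps of every class in which two molecules become one (up to 28 non-hydrogen atoms), the corrections have their median at +18.1 kcal/mol; +16.1 kcal/mol to +19.7 kcal/mol holds four in five; for a step whose class is not counted, that gives: electronic reaction energy plus 18.1 kcal/mol, margin 2.0 kcal/mol. That margin comes from the classes counted, most of them cycloadditions, and does not hold for every class: many steps that join two molecules add only about 15 kcal/mol. The 493 steps counted for this class have their median correction at +17.5 kcal/mol, and four in five of the corrections lie between +16.6 kcal/mol and +18.5 kcal/mol; the step told here stands inside that range. For a further step of the class: add 17.5 kcal/mol to its electronic reaction energy to obtain the one in free energy; margin 1.0 kcal/mol, that range's farthest reach from its median; such a margin covers the correction alone and says nothing of how accurate either reaction energy is. On this step the coarser rule gives -9.2 kcal/mol against -10.4 kcal/mol computed: 1.2 kcal/mol apart, inside the coarser rule's margin of 2.0 kcal/mol. Worked with the class's median, -27.3 kcal/mol plus 17.5 kcal/mol comes to -9.8 kcal/mol, 0.6 kcal/mol from the computed -10.4 kcal/mol, inside the class's margin of 1.0 kcal/mol; the nearer estimate is the class's.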